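The trifluoromethyl member is drawn as `C[N-:5][N+:7]#[C:4]C(F)(F)F.C[C:6]#[C:8]Br>>C[n:5]1[n:7][c:4](C(F)(F)F)[c:8](Br)[c:6]1C`, and the 4-fluorophenyl member as `C[N-:5][N+:7]#[C:4]c1ccc(F)cc1.C[C:6]#[C:8]Br>>C[n:5]1[n:7][c:4](-c2ccc(F)cc2)[c:8](Br)[c:6]1C`. The pair shown is made of two reactions of a single class: each time, from left to right as drawn, a 1,3-dipolar cycloaddition of a nitrile imine to an alkyne.

Both reactions share one alkyne, in which C6 carries a methyl group, C8 carries a bromine, and a triple bond joins C6 to C8; both also share the methyl group on N5 of the nitrile imine. The left-hand side of each reaction holds two separate molecules: that alkyne and a nitrile imine, whose chain runs from N5, with a formal negative charge, to N7, with a formal positive charge, and on through a triple bond to C4. The right-hand side holds one molecule, with a ring of five atoms running N5, N7, C4, C8, C6 and closing back on N5. This side has two bonds that the left-hand side lacks: C4-C8 and N5-C6. As drawn, no pair of bonded atoms is parted. What is gone is the triple bond between C4 and N7, the triple bond between C6 and C8, and the two formal charges. The one group that is changed is the group on C4: trifluoromethyl in the trifluoromethyl member, 4-fluorophenyl in the 4-fluorophenyl member. On the left-hand side it sits on C4, the end atom of the nitrile imine chain. On the right-hand side it sits on that same C4, now a ring atom between N7 and C8. In each member a carbon atom of the group is bonded directly to C4, an atom whose bonds change; in the 4-fluorophenyl member the fluorine stands on the ring carbon opposite that carbon atom.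

The structures of reactants and products were optimised once, in the gas phase, and both media use them; a difference of 1.0 kcal/mol or less is too close to call; above that, the lower reaction energy is the more negative or less positive one; for both members the reaction energy is taken between the separate, relaxed molecules of the two sides, right-hand side less left-hand side; only the medium changes; the reaction energies stay electronic and at B3LYP-D3(BJ)/def2-SVP. The trifluoromethyl member's reaction energy in the gas phase amounts to -118.3 kcal/mol, the 4-fluorophenyl member's to -114.7 kcal/mol; the difference comes to 3.6 kcal/mol, and the lower value belongs to the trifluoromethyl member. In a conductor-like polarizable continuum model of toluene the reaction energy of the trifluoromethyl member is -118.5 kcal/mol and that of the 4-fluorophenyl member -114.3 kcal/mol: a difference of 4.2 kcal/mol, and the trifluoromethyl member lies lower. On paper, the 4-fluorophenyl member's reaction forwards and the trifluoromethyl member's backwards add up to an exchange, whose energy is the 4-fluorophenyl member's reaction energy less the trifluoromethyl member's. The step from the gas phase to the conductor-like model of toluene changes the reaction energy of the trifluoromethyl member by -0.2 kcal/mol and that of the 4-fluorophenyl member by +0.4 kcal/mol; that takes the difference from +3.6 kcal/mol to +4.2 kcal/mol: a change of 0.6 kcal/mol. For 190 counted pairs from 199 reactions of the class, one reaction energy shifts by 0.8 kcal/mol and a pair's difference by 0.3 kcal/mol (median sizes); in eight pairs out of ten the difference changes by 0.7 kcal/mol at most; a lower member is named in the gas phase in 136 pairs; in the conductor-like model of toluene that member stays lower in 126, gives way in none, and the call is too close in 10; the pairs counted for the class include this pair. In the case of one more pair from this class, the difference in the conductor-like model of toluene can be put equal to the one in the gas phase, a rule that is off by 0.7 kcal/mol or less eight times out of ten; the lower member stays the lower in 126 of 136 pairs that can be ranked; single reaction energies are shifted at least twice as much, 0.8 kcal/mol against 0.3 kcal/mol in the median; agreement between the two settings is counted; the accuracy of the continuum model is a separate matter. This pair's own difference changes by 0.6 kcal/mol between the two settings, within the rule's 0.7 kcal/mol; and the trifluoromethyl member keeps the lower reaction energy from the gas phase to the conductor-like model of toluene.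

How often such an estimate holds was counted on some computed cases of the class; for further cases it may hold less often.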